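Question: for the rearrangement `CO[C:7]([O:8][CH2:5][C:4](OC(F)(F)F)=[CH2:3])=[CH2:1]>>CO[C:7](=[O:8])[CH2:1][CH2:3][C:4](OC(F)(F)F)=[CH2:5]`, where does the transition state lie along the path, how high is the barrier, and in how many stages do the bonds change?

Start with the groups on the reacting atoms of `[CH2:3]=[C:4]([CH2:5][O:8][C:7](=[CH2:1])OC)OC(F)(F)F`. C7 carries a methoxy group, is doubly bonded to the methylene carbon C1 and singly bonded to O8. O8 is linked to the methylene carbon C5, which sits next to C4. C4 bears a trifluoromethoxy group and is doubly bonded to the methylene carbon C3. On the way to `[CH2:5]=[C:4]([CH2:3][CH2:1][C:7](=[O:8])OC)OC(F)(F)F`, C1-C3 forms and O8-C5 breaks. C7-O8 rises to a double bond, and C5-C4 rises to a double bond. C1-C7 drops to a single bond, and C4-C3 drops to a single bond. The reacting atoms C1, C7, O8, C5, C4 and C3 form a ring of six atoms at the transition state, in a boat shape.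

What would one expect from the structures alone? The forecaster reasoned that the methoxy group on C7 would support positive character at C7 as O8-C5 stretches. It reasoned that the ester carbonyl would therefore form easily, so that the oxygen-carbon cleavage should change before the carbon-carbon bond formation. The forecaster thought that the trifluoromethoxy group on C4 would not strongly alter this imbalance. The forecaster judged that the gain of a carbonyl and a carbon-carbon bond should release energy, yet it expected a central transition state. For the barrier, the forecaster argued that the methoxy group would make the climb easier, while the boat shape should add a penalty. The forecaster pictured a single saddle with no intermediate, so one continuous stage was expected.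

Now the path itself, from the reactant end. Two conventions come in here: barriers are counted from the minimum at the reactant end of the path; unless something else is named they are given in electronic energy, in the gas phase, at B3LYP-D3(BJ)/def2-SVP. In addition, by bond order is meant the Wiberg bond order in the IAO basis.

Look at the two ends of the six-atom chain, C1 and C3, and at the allylic carbon-oxygen bond, at the start of the stretch: 2% into the stretch of the path in which the bonds change, the electronic energy at B3LYP-D3(BJ)/def2-SVP in the gas phase stands at 10.9 kcal/mol above the minimum at the reactant end of the path; C1-C3 is 2.83 Å long (bond order 0.03), O8-C5 is 1.47 Å long (0.88).

The next thing to ask is the height of the climb. At the top the calculation finds a barrier in electronic energy above the minimum at the reactant end of the path at B3LYP-D3(BJ)/def2-SVP in the gas phase that comes to 21.5 kcal/mol. On the same geometries, the second method yields a barrier in electronic energy above the minimum at the reactant end of the path at ωB97M-V/def2-TZVP//B3LYP-D3(BJ)/def2-SVP in the gas phase that comes to 27.0 kcal/mol. As for the height, the blind forecast of 25.0 kcal/mol for the barrier in electronic energy above the minimum at the reactant end of the path at B3LYP-D3(BJ)/def2-SVP in the gas phase lies 3.5 kcal/mol over the calculated value.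

Where along the bond changes does this top stand? The transition state comes at 37% of the stretch of the path in which the bonds change. On its position, the blind forecast that the transition state would be central does not hold: judged by how far the bond changes have come, the transition state is early.

How far have the two bonds come there, and where does each pass its midpoint? At the transition state, C1-C3 is less advanced than O8-C5. Along the stretch, O8-C5 is half changed at 39% of the stretch of the path in which the bonds change, and C1-C3 is half changed at 54% of that stretch. The sequence: the blind forecast that O8-C5 would change before C1-C3 along the path has the numbers leaning its way: they put O8-C5 ahead, though not by enough on every measure for a firm call.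

Regarding the number of stages, the forecast that the path would run in one stage holds: the path runs in one stage.

Finally, look at the same two distances at the product end of the stretch: 99% into the stretch of the path in which the bonds change, the electronic energy at B3LYP-D3(BJ)/def2-SVP in the gas phase stands at 18.5 kcal/mol below the minimum at the reactant end of the path; C1-C3 is 1.67 Å long (bond order 0.92), O8-C5 is 2.42 Å long (0.03).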